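Student: How high is the barrier when methane adds across this charged partner, and what does the transition state look like?

Let us begin with what a forecaster had in hand. It saw the drawn structures, the list of bonds that change, and the method and medium to be used; it saw no computed number at all. The reaction as drawn is `C=C(C#[C-:5])[N+:8](C)=[CH2:1].[CH4:7]>>C=C(C#[C:5][CH3:7])[N:8](C)[CH3:1]`. To fix the names, partner A is `[C-:5]#CC(=C)[N+:8](=[CH2:1])C`, which bears C1, C5 and N8, and partner B is `[CH4:7]`, which bears H7 and C7. In the drawing C5 carries a formal negative charge and N8 a formal positive one, and the product carries neither. C7-C5 forms, C1-H7 forms and C7-H7 breaks.

From these structures the forecaster reasoned that C5 would capture the methyl carbon while C1 would take up the hydrogen, all in one event. It expected a strong push from the loss of the separated charges. Against that, the forecaster argued that the methane bond should be costly to break, since C7 would have to accept one atom on one side and release another elsewhere. The forecaster concluded that the barrier would be that of a difficult methane activation, eased by the charged character of the partner and by the energy released. On the position of the transition state, the forecaster thought that the energy released should pull it toward the reactant side, but that the methane bond would need much stretching before either end engaged. Its guess was therefore a central transition state. For the two new bonds it expected C1-H7 to be close to bonding distance already and C7-C5 to be still long.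

Now to the calculation, starting with the geometry. At the optimised saddle point the carbon-carbon contact appears as C7-C5 at 2.36 Å at the transition state. The forecast of 2.15 Å for C7-C5 is 0.21 Å shorter than the calculated value. The hydrogen on its way between the two carbons is found with C1-H7 at 1.26 Å, and with C7-H7 at 1.49 Å. For the new bond to hydrogen, the forecast of 1.45 Å for C1-H7 is 0.19 Å longer than the calculated value.

Next comes the energy, and a convention is needed for it: barriers are counted from the complex of the two partners; unless something else is named they are given in electronic energy, in the gas phase, at ωB97M-V/def2-TZVP//B3LYP-D3(BJ)/def2-SVP. The computed climb is a 50.3 kcal/mol barrier in electronic energy above the complex of the two partners at ωB97M-V/def2-TZVP//B3LYP-D3(BJ)/def2-SVP in the gas phase. The blind forecast of 38.0 kcal/mol for the barrier in electronic energy above the complex of the two partners at ωB97M-V/def2-TZVP//B3LYP-D3(BJ)/def2-SVP in the gas phase lies 12.3 kcal/mol under the calculated value.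

What remains is how far the bonds have come at the saddle point. A word on terms: by bond order is meant the Wiberg bond order in the IAO basis, by charge the IAO charge, at B3LYP-D3(BJ)/def2-SVP. For the carbon-carbon bond, C7-C5 has made 31% of its change in bond order at the transition state. For the two bonds to hydrogen, C1-H7 has made 62% of its change in bond order, and C7-H7 has made 61% of its change in bond order. Over the set, the three forming and breaking bonds have made 51% of their change in bond order on average. As to where the saddle point lies along the way, the blind forecast that the transition state would be central holds: the transition state is central.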